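`N#Cc1cccc([C:1]2=[CH:9][CH2:8][CH2:4]2)c1>>N#Cc1cccc([C:1]([CH:9]=[CH2:8])=[CH2:4])c1`

`Fc1c(F)c(F)c([C:1]2=[CH:9][CH2:8][CH2:4]2)c(F)c1F>>Fc1c(F)c(F)c([C:1]([CH:9]=[CH2:8])=[CH2:4])c(F)c1F`

One class holds both reactions shown: taken from left to right as drawn, either one is an electrocyclic ring opening of a cyclobutene.

Same core in the 3-cyanophenyl member and the pentafluorophenyl member: on the left-hand side, a four-membered carbon ring with one double bond in the ring and one group on a doubly bonded ring carbon. Atoms, for my own later use: C1 carries the group and is double-bonded to C9; C9 is singly bonded to C8, C8 to C4, and C4 back to C1. On the right-hand side of both reactions the ring is gone, and the product is an open chain with two carbon-carbon double bonds. C1 now holds C4 as a methylene end and the C9-C8 vinyl unit. The changes, once for both: C8-C4 breaks. C8-C9 rises to a double bond, C1-C4 rises to a double bond, and C9-C1 drops to a single bond. No pair of atoms is bonded on the right that was unbonded on the left.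

The one group that changes is the substituted phenyl ring on C1. In the 3-cyanophenyl member, that ring has a cyano group meta to the ring carbon bonded to C1. In the pentafluorophenyl member, fluorine stands on all five other ring carbons. On both sides, the phenyl ring is bonded directly to C1, an atom whose bonds change. The cyano group and the fluorines stand further off, on the phenyl ring.

The structures of reactants and products were optimised once, in the gas phase, and both media use them; for both members the reaction energy is taken between the reactant and the product, each at its lowest located minimum, right-hand side less left-hand side; two reaction energies within 1.0 kcal/mol of each other are too close to call; otherwise the more negative one is named as the lower; the four reaction energies are electronic energies, computed at B3LYP-D3(BJ)/def2-SVP. In the gas phase the 3-cyanophenyl member shows a reaction energy of -5.9 kcal/mol, the pentafluorophenyl member one of -4.7 kcal/mol; the difference comes to 1.2 kcal/mol, and the lower value belongs to the 3-cyanophenyl member. In a conductor-like polarizable continuum model of acetonitrile the reaction energy of the 3-cyanophenyl member is -6.2 kcal/mol and that of the pentafluorophenyl member -6.0 kcal/mol, 0.2 kcal/mol from each other: no lower member is named. On paper, the pentafluorophenyl member's reaction forwards and the 3-cyanophenyl member's backwards add up to an exchange, whose energy is the pentafluorophenyl member's reaction energy less the 3-cyanophenyl member's. Between the gas phase and the conductor-like model of acetonitrile the shifts in reaction energy are -0.3 kcal/mol for the 3-cyanophenyl member, -1.3 kcal/mol for the pentafluorophenyl member; the difference reads +1.2 kcal/mol in the gas phase and +0.2 kcal/mol in the conductor-like model of acetonitrile and so changes by 1.0 kcal/mol. For 177 counted pairs from 120 reactions of the class, the median sizes are 0.6 kcal/mol for the shift of a reaction energy and 0.3 kcal/mol for the change of a difference; in eight pairs out of ten the change stays at 0.7 kcal/mol or less; for the 114 pairs that can be ranked in the gas phase, the ranking in the conductor-like model of acetonitrile is the same in 107, reversed in none and too close to call in 7; this pair is one of the pairs counted for the class. On a further pair from this class, the difference in the gas phase is kept as the estimate in the conductor-like model of acetonitrile, with 0.7 kcal/mol either way covering eight cases out of ten; the lower member stays the lower in 107 of 114 pairs that can be ranked; a difference changes by 0.3 kcal/mol in the median, a reaction energy on its own shifts by 0.6 kcal/mol: at least twice as much; the counts compare one setting with the other and give no verdict on the continuum model. In this pair the difference changes by 1.0 kcal/mol, outside the rule's 0.7 kcal/mol; and a ranking is possible in the gas phase (the 3-cyanophenyl member lower) but not in the conductor-like model of acetonitrile.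

How often such an estimate holds was counted on some computed cases of the class; for further cases it may hold less often.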